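`N[C:3](CC[CH3:2])=[O:6]`

Reading the drawing: an amino group and the carbonyl oxygen O6 sit on C3, a propyl chain sits there too, and C2 is the methyl carbon at the end of that chain: `N[C:3](CC[CH3:2])=[O:6]>>N[C:3]1([OH:6])CC[CH2:2]1`. Sorted by what happens to the bonds, this step stands with steps that start from one molecule, from two public data sets, recomputed at one level, in which likewise a carbon-carbon bond forms, a hydrogen-oxygen bond forms, a carbon-hydrogen bond breaks and a carbon-oxygen double bond becomes a single bond. The sorting looks at the changing bonds and at which of them share an atom, at nothing beyond in the molecule; the members hold up to 10 non-hydrogen atoms. The reactant is butanamide, a neutral open-chain primary amide, with no formal charge on any atom. Two methylene groups stand between C3 and C2. C2 carries three hydrogens, and H2 is one of them. O6 carries no hydrogen and is bonded to C3 alone. C2-H2 breaks and O6-H2 forms, which puts H2 on the carbonyl oxygen. C2-C3 forms in the same step, between the methyl carbon and the carbonyl carbon. C3-O6 drops to a single bond. At the saddle point the reacting atoms C2, C3, O6 and H2 form a ring of four atoms. The product `N[C:3]1([OH:6])CC[CH2:2]1` has a new four-membered carbon ring; in it C3 bears the amino group and a hydroxyl group made of O6 and the former H2, and C2 is a methylene. The two barriers are taken from the minimum at the reactant end of the path; one level serves throughout, B3LYP-D3(BJ)/def2-SVP in the gas phase, for geometries and harmonic frequencies too; in this class one molecule passes through the saddle point. To the electronic barrier is added the change in zero-point energy, the energy that a molecule's vibrations keep even at absolute zero. This step has an electronic barrier of 86.1 kcal/mol; with zero-point energy it stands at 83.2 kcal/mol: a correction of -2.9 kcal/mol. -3.5 kcal/mol is the median correction over 96 of the class's steps, and -4.5 kcal/mol to -2.6 kcal/mol holds four in five of them; the step told here lies inside that range. An estimate for a further step of the class: its electronic barrier with 3.5 kcal/mol taken off, give or take 1.0 kcal/mol; at least four counted steps in five bear that out. Checked on this step itself: 82.6 kcal/mol from the rule, 83.2 kcal/mol from the calculation, a distance of 0.6 kcal/mol, inside the margin.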